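`Fc1c(F)c(F)c([C:5]([CH:1]=[CH2:4])=[N+:8]=[N-:7])c(F)c1F`

A: The bond to be made is C4-N7, and as drawn no bond is broken: `Fc1c(F)c(F)c([C:5]([CH:1]=[CH2:4])=[N+:8]=[N-:7])c(F)c1F>>Fc1c(F)c(F)c([C:5]2=[CH:1][CH2:4][N:7]=[N:8]2)c(F)c1F`.

B: Take the left side. What is attached to what?

A: C5 carries three things: the pentafluorophenyl ring, the vinyl group through C1, and the diazo group through N8. C4 is the methylene end of that vinyl group, and N7 is the terminal nitrogen of the diazo group. N8 bears a formal positive charge and N7 a formal negative one.

B: And on the right?

A: C4 is now joined to N7 as well as to C1. The product holds a five-membered ring with two adjacent nitrogens and no formal charges.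

B: Which atoms make up that ring?

A: C5, C1, C4, N7 and N8, in that order, with N8 joined back to C5. The aryl ring stays on C5.

B: What becomes of the bonds of the vinyl group?

A: C4-C1 drops to a single bond and C1-C5 rises to a double bond. C1 carries one hydrogen on both sides of the arrow, and C4 carries two. C5-N8 drops to a single bond, and N8-N7 is drawn double on both sides.

A: The step drawn here, read from left to right, is a 1,5-electrocyclisation of a vinyldiazo compound to a 3H-pyrazole.

B: Open, then, are the place of the transition state, its height, and the state of C4-N7 there. Give me the conventions.

A: What follows is electronic energy at B3LYP-D3(BJ)/def2-SVP in the gas phase wherever nothing else is named, with each barrier counted from the minimum at the reactant end of the path. By bond order is meant the Wiberg bond order in the IAO basis, by charge the IAO charge.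

B: Where does the transition state lie?

A: The transition state lies at 43% of the stretch of the path in which the bonds change. Judged by how far the bond changes have come, the transition state is central.

B: What do C4-N7 and the energy show at that point?

A: At 43% of the stretch of the path in which the bonds change the electronic energy at B3LYP-D3(BJ)/def2-SVP in the gas phase is 23.7 kcal/mol above the minimum at the reactant end of the path, with C4-N7 at 2.17 Å (bond order 0.45).

B: How high is the barrier, then?

A: The computed climb is a barrier in electronic energy above the minimum at the reactant end of the path at B3LYP-D3(BJ)/def2-SVP in the gas phase that comes to 23.7 kcal/mol. Beside it stands a barrier in electronic energy above the minimum at the reactant end of the path at ωB97M-V/def2-TZVP//B3LYP-D3(BJ)/def2-SVP in the gas phase that comes to 24.5 kcal/mol. The path has a single stage.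

B: Where on the path does C4-N7 reach the midpoint of its change?

A: C4-N7 reaches half of its change at 50% of the stretch of the path in which the bonds change.

B: And C4-N7 on the product side of the transition state?

A: At 77% of the stretch of the path in which the bonds change the electronic energy at B3LYP-D3(BJ)/def2-SVP in the gas phase is 10.5 kcal/mol above the minimum at the reactant end of the path, with C4-N7 at 1.82 Å (bond order 0.83). The point at 77% of that stretch is not the path's end: its energy stands 17.8 kcal/mol above the minimum at the product end of the path. The calculation finds a reaction energy of -7.3 kcal/mol in electronic energy between the minima at the two ends of the path at B3LYP-D3(BJ)/def2-SVP in the gas phase. This step's reaction energy is better taken from ωB97M-V/def2-TZVP, which on the same geometries gives -14.5 kcal/mol.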